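Start with what sits on the reacting atoms in `[CH3:5][OH:3].N#CC[N:4]=[CH2:1]>>[CH2:5]=[O:3].N#CC[NH:4][CH3:1]`. As drawn, from left to right, this step is an uncatalysed transfer of two hydrogens from an alcohol to an imine. The alcohol is methanol, `[CH3:5][OH:3]`. Its carbon, C5, bears three hydrogens, among them H5, and its one other bond goes to the oxygen O3. O3 bears the hydroxyl hydrogen H3. The imine, `[CH2:1]=[N:4]CC#N`, has a double bond between C1 and N4. C1 is a methylene end: it bears two hydrogens and no other group. N4 bears no hydrogen. Its remaining bond goes to a methylene carbon, and that carbon carries the cyano group, which puts the cyano group one carbon away from N4. Two bonds to hydrogen break and two form. H5 passes from carbon to carbon: H5-C5 breaks and H5-C1 forms. H3 passes from oxygen to nitrogen: O3-H3 breaks and H3-N4 forms. The heavy atoms stay joined as they were, with a change of bond order in each pair: C5-O3 rises to a double bond and C1-N4 drops to a single bond. The methylene carbon next to N4 and the cyano group take part in none of these changes. On the right stand formaldehyde, `[CH2:5]=[O:3]`, whose oxygen now bears no hydrogen, and the secondary amine `[CH3:1][NH:4]CC#N`, in which C1 is a methyl group on N4 and N4 bears the former H3. The geometries come from B3LYP-D3(BJ)/def2-SVP; the barriers, electronic energies in the gas phase, count from the separated molecules. This step's barrier is 29.6 kcal/mol at M06-2X/def2-TZVP and 30.2 kcal/mol at ωB97M-V/def2-TZVP: it moves by +0.6 kcal/mol. In its class, 92 steps computed alike, the same change comes to -0.2 kcal/mol in the median and to between -0.6 kcal/mol and +0.2 kcal/mol in eight of ten: this step lies over the upper end of that span. Between M06-2X/def2-TZVP and ωB97M-V/def2-TZVP the class's median move is small, -0.2 kcal/mol: on a next step of this class computed alike it is the allowance that counts: 0.4 kcal/mol around the barrier at M06-2X/def2-TZVP with the median added, as in eight of ten or more of these steps. For this step the sum is 29.4 kcal/mol and the barrier at ωB97M-V/def2-TZVP 30.2 kcal/mol: 0.8 kcal/mol apart, outside the allowance; taken as it is, the barrier at M06-2X/def2-TZVP misses that at ωB97M-V/def2-TZVP by 0.6 kcal/mol; this step is itself among the 92 steps counted.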